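The drawn reaction `c1ccc([C:8]#[N+:2][CH2-:6])cc1.C[C:3]#[C:9]c1ncco1>>C[C:3]1=[C:9](c2ncco2)[C:8](c2ccccc2)=[N:2][CH2:6]1` places an oxazol-2-yl ring directly on C9 and a methyl group on C3, the two carbons of the triple bond in `C[C:3]#[C:9]c1ncco1`. The other molecule, `[CH2-:6][N+:2]#[C:8]c1ccccc1`, carries a phenyl group on C8, with N2 between C8 and the methylene end C6. Two bonds form, C8-C9 and C6-C3. The product `C[C:3]1=[C:9](c2ncco2)[C:8](c2ccccc2)=[N:2][CH2:6]1` has a five-membered ring. The oxazol-2-yl ring is attached through the carbon between its ring oxygen and its ring nitrogen. The second member has a 2-furyl ring on C9 in its place, as in `CC#Cc1ccco1`, attached through the carbon next to its ring oxygen. The one change therefore sits on an atom that takes up a new bond.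

The forecaster pictured C6 as the site of a high-lying filled orbital that would donate into the empty orbital of the alkyne. The forecaster thought that the 2-furyl ring would raise the frontier orbitals of the alkyne and make it a poorer acceptor. The forecaster reasoned that the oxazol-2-yl ring would act as a pi-acceptor and lower the empty orbital of the alkyne. It reasoned that this ring would also stabilize negative character developing at C9. The forecaster expected the oxazol-2-yl alkyne to have the lower barrier and guessed the gap between the two from a polar acceleration within one mechanism.

The level is ωB97M-V/def2-TZVP//B3LYP-D3(BJ)/def2-SVP in the gas phase and the energies are given in electronic energy, unless something else is named; a barrier is counted from the complex of the two partners. On the order of the two barriers, the blind forecast that the oxazol-2-yl member would have the lower barrier holds: the barrier in electronic energy above the complex of the two partners at ωB97M-V/def2-TZVP//B3LYP-D3(BJ)/def2-SVP in the gas phase for the 2-furyl member, 14.1 kcal/mol, is higher than that for the oxazol-2-yl member, 12.5 kcal/mol. The blind forecast of 2.5 kcal/mol for the gap by which the oxazol-2-yl member would lie below the other, both barriers taken in electronic energy above the complex of the two partners at ωB97M-V/def2-TZVP//B3LYP-D3(BJ)/def2-SVP in the gas phase, came out 0.9 kcal/mol too large, which counts as a hit. In the calculation, the barrier in electronic energy above the complex of the two partners at ωB97M-V/def2-TZVP//B3LYP-D3(BJ)/def2-SVP in the gas phase of the oxazol-2-yl member lies 1.6 kcal/mol below that of the 2-furyl member.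

Bond orders are Wiberg bond orders in the IAO basis, at B3LYP-D3(BJ)/def2-SVP. The changed ring sits on C9. The bond to ask about next is C8-C9, which closes on that atom, and then C6-C3, which closes on C3. C8-C9 at the transition state of the oxazol-2-yl member, 2.50 Å, is longer than C6-C3, 2.43 Å. C6-C3 and C8-C9 are about equally far along at the transition state of the 2-furyl member. Set side by side, the two members are about the same in the C8-C9 distance, the C6-C3 distance and the mean share of their change in bond order that the two forming bonds have made, all at the transition state. The transition state is early in both members. For the evenness of the two bond changes, the synchronicity at the transition state of the 2-furyl member, 0.88, is larger than that at the transition state of the oxazol-2-yl member, 0.82. The step ends at the two products, and the reaction energy in electronic energy between the minima at the two ends of the path at ωB97M-V/def2-TZVP//B3LYP-D3(BJ)/def2-SVP in the gas phase for the 2-furyl member, -89.1 kcal/mol, is higher than that for the oxazol-2-yl member, -90.7 kcal/mol. The geometry optimisations themselves yield a barrier for the 2-furyl member of 13.0 kcal/mol in electronic energy above the complex of the two partners at B3LYP-D3(BJ)/def2-SVP in the gas phase. Beside it stands a barrier for the oxazol-2-yl member of 11.4 kcal/mol in electronic energy above the complex of the two partners at B3LYP-D3(BJ)/def2-SVP in the gas phase.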